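`C1CC12[CH:2]=[CH:4][CH:1]=[CH:9]2.c1ccc([CH:7]=[S:3])cc1`

A phenyl group and one hydrogen sit on C7 of `c1ccc([CH:7]=[S:3])cc1`, and a double bond joins C7 to S3, which carries no substituent. In `C1CC12[CH:2]=[CH:4][CH:1]=[CH:9]2`, C2 and C9 each carry one hydrogen and stand next to a spiro carbon. The step as drawn is `C1CC12[CH:2]=[CH:4][CH:1]=[CH:9]2.c1ccc([CH:7]=[S:3])cc1>>c1ccc([C@@H:7]2[C@H:2]3C4(CC4)[C@H:9]([CH:1]=[CH:4]3)[S:3]2)cc1`.

The step drawn here, read from left to right, is a hetero-Diels-Alder reaction of a diene with a thiocarbonyl compound.

What are the molecules on the left? The diene is a ring of five carbons, with a cyclopropane ring attached at its one saturated carbon through a shared spiro atom. Its double bonds are C2-C4 and C1-C9, linked by the single bond C4-C1. The partner is a thiocarbonyl compound whose reacting double bond is C7-S3.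

What stands on the right? A single bicyclic molecule, `C1=C[C@H]2[C@@H](c3ccccc3)S[C@@H]1C21CC1`, takes their place. Its ring of six atoms contains one sulfur and one carbon-carbon double bond, and the spiro carbon forms a one-atom bridge across that ring.

Which bonds are new? Two bonds form, C2-C7 and C9-S3, and S3 now links C7 to C9.

Which bonds are gone? No pair of bonded atoms comes apart. C7-S3 drops to a single bond, C2-C4 and C1-C9 each drop to a single bond, and C4-C1 rises to a double bond.

What sits at the new bonds on the product side? The phenyl group stands on C7, at one end of C2-C7. The spiro carbon is bonded to both C2 and C9, and the drawing gives C2, C7 and C9 each a defined configuration.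

Throughout this class two molecules become one; the level is B3LYP-D3(BJ)/def2-SVP in the gas phase, for geometries and harmonic frequencies too; a reaction energy here is the product side's energy less the reactant side's, taken between the separate, relaxed molecules of the two sides; each species counts as an ideal gas at 1 atm, 298.15 K; what is called the entropy term is minus the temperature times the change of entropy: plus where entropy is lost, minus where it is gained.

For this step the calculation gives a reaction energy of -22.1 kcal/mol in electronic energy and of -5.4 kcal/mol in free energy: its correction is +16.7 kcal/mol.

Two molecules end as one, so free motion has turned into vibration: the entropy term alone comes to +14.3 kcal/mol; the rest of the correction, +2.4 kcal/mol, is zero-point energy and thermal enthalpy.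

Whatever the class, over 30,148 computed steps in which two molecules become one, the largest with 28 non-hydrogen atoms, the correction has a median of +18.1 kcal/mol, and four in five lie between +16.0 kcal/mol and +19.8 kcal/mol; so the rule by the count of molecules reads, for a step of no known class: its electronic reaction energy plus 18.1 kcal/mol, with 2.1 kcal/mol as the margin. That margin comes from the classes counted, most of them cycloadditions, and does not hold for every class: many steps that join two molecules add only about 15 kcal/mol.

The 160 steps counted for this class have their median correction at +17.9 kcal/mol, and four in five of the corrections lie between +16.9 kcal/mol and +18.9 kcal/mol; this step's own correction lies under that range.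

The class's own rule puts the reaction energy in free energy of a further step of the class at its electronic reaction energy plus 17.9 kcal/mol, margin 1.0 kcal/mol, that range's farthest reach from its median, which covers at least four in five of the counted steps; neither margin says how accurate a reaction energy is at this level: each measures the spread of the correction.

On this step the rule by the count of molecules gives -4.0 kcal/mol against -5.4 kcal/mol computed: 1.4 kcal/mol apart, inside the count's margin of 2.1 kcal/mol.

With the class known, -22.1 kcal/mol plus 17.9 kcal/mol comes to -4.2 kcal/mol, which leaves 1.2 kcal/mol to the computed -5.4 kcal/mol, outside the class's margin of 1.0 kcal/mol; on this step the class's rule is the closer of the two.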